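Which bonds have to be made and which broken across `FC(F)(F)C(F)(F)[C:1]#[C:3][CH2:7][O:9][CH:8]=[CH2:4]>>FC(F)(F)C(F)(F)[C:1]([CH2:4][CH:8]=[O:9])=[C:3]=[CH2:7]`?

The step drawn here, read from left to right, is a propargyl Claisen-type [3,3]-sigmatropic rearrangement to an allene.

One bond forms, C4-C1, and one breaks, O9-C7. Every other change among the reacting atoms is a change of bond order, and each bond from carbon to hydrogen stays in place.

What is the reactant? It is an ether, and O9 joins its two arms. One arm is a vinyl group: C8 bears one hydrogen and is double-bonded to C4, a terminal methylene carbon with two hydrogens. The other arm starts at C7, a methylene carbon with two hydrogens, which is joined to C3 of the triple bond C3-C1. C3 bears no substituent of its own. C1, at the other end of the triple bond, bears the pentafluoroethyl group, and all five fluorines sit in that group. Its two carbons take no part in the bond changes.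

Which atoms meet? The reacting atoms run as a chain from C1 through C3, C7, O9 and C8 to C4. Its two ends, C1 and C4, are the atoms of the new bond, and O9-C7 is the middle bond of the chain. At the saddle point the reacting atoms form a ring of six atoms.

What happens to the bonds in between? C8-O9 rises to a double bond, and C4-C8 drops to a single bond. C7-C3 rises to a double bond, and C3-C1 drops from a triple to a double bond.

What is new in the product? C1 now bears the pentafluoroethyl group and a two-carbon arm that ends in an aldehyde, and C3 is the middle carbon of an allene.

Both barriers count from the reactant at its lowest located minimum, at B3LYP-D3(BJ)/def2-SVP in the gas phase, with geometries and harmonic frequencies of that level; in this class one molecule passes through the saddle point.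

Vibrations keep half a quantum each even at absolute zero: the zero-point energy; its change on the way to the saddle point goes into the barrier.

In electronic energy 24.1 kcal/mol, with zero-point energy 23.1 kcal/mol: this reaction's correction comes to -1.0 kcal/mol.

177 reactions of the class are counted: their median correction is -1.8 kcal/mol, and four of five run from -2.0 kcal/mol to -1.1 kcal/mol.

A margin of 0.7 kcal/mol around the electronic barrier less 1.8 kcal/mol took in at least four in five of these reactions: keep it for a further reaction.

For this reaction the median correction gives 22.3 kcal/mol, the computed barrier 23.1 kcal/mol: a gap of 0.8 kcal/mol, outside the margin.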